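Which groups sit on or next to the reacting atoms in `COC(=O)[C:3](C#N)=[N+:9]=[N-:8].C/[N:6]=[CH:4]/CC(F)F>>COC(=O)[C@:3]1(C#N)[N:9]=[N:8][N:6](C)[C@@H:4]1CC(F)F`? In the first molecule, C3 carries a methyl ester group and a cyano group, and a double bond joins it to N9. N9 bears a formal positive charge and is doubly bonded in turn to the end atom N8, which bears a formal negative charge. In the second molecule, a double bond joins C4 to N6. C4 carries one hydrogen and a methylene group that ends in a difluoromethyl group, and N6 carries a methyl group. The step drawn here, read from left to right, is a 1,3-dipolar cycloaddition of a diazo compound to an imine.

Which atoms of the two molecules become bonded? Two bonds form, C3-C4 and N8-N6. The carbon of the diazo unit is joined to the carbon of the imine, and the end nitrogen of the diazo unit to the nitrogen of the imine. No bond breaks outright.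

What becomes of the bonds that were already there? C3-N9 drops to a single bond, and C4-N6 drops to a single bond. Between N9 and N8 a double bond is drawn on both sides of the arrow. The formal charges on N9 and N8 are absent from the product as drawn.

What is new in the product? It holds a ring of five atoms: C3, C4, N6, N8 and N9. C3 now bears no double bond, and its ester and cyano groups stand on a ring atom. N6 now links C4 to N8 and keeps its methyl group. C3 and C4 are both drawn as stereocentres.

What do the reacting atoms form at the saddle point? In the calculation, they form a ring of five atoms there.

Gas phase, electronic energies, barriers from the separated molecules; the geometries come from B3LYP-D3(BJ)/def2-SVP. At B3LYP-D3(BJ)/def2-SVP this step's barrier is 20.4 kcal/mol, at B3LYP-D3(BJ)/def2-TZVP 24.7 kcal/mol: a move by +4.3 kcal/mol. Eight of ten of the 54 steps of its class computed alike show a move between +2.3 kcal/mol and +4.9 kcal/mol, with a median of +3.3 kcal/mol: this step lies inside that span. For a next step of this class computed alike: add the class's median to the barrier at B3LYP-D3(BJ)/def2-SVP and allow for 1.6 kcal/mol: in eight of ten or more of these steps the sum lay that near the barrier at B3LYP-D3(BJ)/def2-TZVP. This step's own sum, 23.7 kcal/mol, misses its barrier at B3LYP-D3(BJ)/def2-TZVP by 1.0 kcal/mol: within the allowance; with nothing added the two barriers lie 4.3 kcal/mol apart; this step is itself among the 54 steps counted.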